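Start from what is drawn: `C/[CH:3]=[CH:4]/COC/[CH:2]=[C:9](\C(F)(F)F)[CH:6]=[CH2:5]>>C[C@H:3]1[CH2:5][CH:6]=[C:9](C(F)(F)F)[C@@H:2]2COC[C@@H:4]21`. Reading along the chain, a methyl group sits on C3, and C3 is double-bonded to C4. C4 carries a methylene group, which leads to the ether oxygen, and a second methylene group leads from the oxygen to C2. So C4 and C2 are tied to each other by a tether of three atoms. Each of C3, C4 and C2 also has one hydrogen. C2 is double-bonded to C9, and C9 carries the trifluoromethyl group, right next to the reacting atom C2. C9 is singly bonded to C6, which has one hydrogen, and C6 is double-bonded to C5, a methylene end.

As drawn, from left to right, this step is an intramolecular Diels-Alder reaction.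

Two new bonds form, C5-C3 and C2-C4. C3-C4 drops to a single bond. C5-C6 drops to a single bond. C9-C2 drops to a single bond. C6-C9 rises to a double bond, and the trifluoromethyl group stays on C9. The drawn product holds a six-membered all-carbon ring fused to a five-membered ring that contains the oxygen. The methyl group stays on C3, now a ring atom.

Notes for later: energies are given in electronic energy at B3LYP-D3(BJ)/def2-SVP in the gas phase and a barrier is counted from the minimum at the reactant end of the path, unless something else is named. Likewise, bond orders are Wiberg bond orders in the IAO basis. The path has a single stage.

The two distances to watch are C5-C3 and C2-C4. 24% into the stretch of the path in which the bonds change, the electronic energy at B3LYP-D3(BJ)/def2-SVP in the gas phase stands at 17.3 kcal/mol above the minimum at the reactant end of the path; C5-C3 is 2.51 Å long (bond order 0.14), C2-C4 is 2.46 Å long (0.14).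

Where does the transition state lie? The transition state is reached at 43% of the stretch of the path in which the bonds change. How high does it stand? The calculation gives a 20.6 kcal/mol barrier above the minimum at the reactant end of the path, in electronic energy at B3LYP-D3(BJ)/def2-SVP in the gas phase. Beside it stands a 25.4 kcal/mol barrier above the minimum at the reactant end of the path, in electronic energy at ωB97M-V/def2-TZVP//B3LYP-D3(BJ)/def2-SVP in the gas phase. The ring fusion at the saddle point is cis.

How far have the bond changes come at the transition state? Judged by how far the bond changes have come at the transition state, 33% on average (under 40% early, over 60% late), the transition state is early; the per cent of the stretch says where it lies on the way, which is another measure.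

Now C5-C3 and C2-C4 once more: 50% into the stretch of the path in which the bonds change, the electronic energy at B3LYP-D3(BJ)/def2-SVP in the gas phase stands at 19.9 kcal/mol above the minimum at the reactant end of the path; C5-C3 is 2.21 Å long (bond order 0.43), C2-C4 is 2.21 Å long (0.41). The path goes on beyond the point at 50% of that stretch: the energy there is still 55.5 kcal/mol above the minimum at the product end of the path. Computed for the whole step is a -35.6 kcal/mol reaction energy between the minima at the two ends of the path, in electronic energy at B3LYP-D3(BJ)/def2-SVP in the gas phase.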